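We want the bonds to be made in `N#C[C:7]#[N+:3][N-:2]c1ccccc1.c1coc([C:9]#[N:8])n1>>N#C[c:7]1[n:3][n:2](-c2ccccc2)[c:9](-c2ncco2)[n:8]1`: C7-N8 and N2-C9. C7 carries a cyano group, N2 carries the phenyl ring, and C9 and N8 are the cyano group on the oxazole ring. C7-N3 and N8-C9 are drawn as triple bonds on the left, and on the right both stand in a new five-membered ring.

The step drawn here, read from left to right, is a 1,3-dipolar cycloaddition of a nitrile imine to a cyano group.

Two questions go on the board. How high is the saddle point on the way to that ring, and how far does its height differ from level to level? We take the saddle point and the minima on both sides as optimised at B3LYP-D3(BJ)/def2-SVP, and every other level here is a single point on those geometries. Unless the sentence names something else, read every energy as electronic energy at B3LYP-D3(BJ)/def2-SVP in the gas phase and every barrier as measured from the separated molecules.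

We begin with the level of the optimisation, where the calculation has a barrier that comes to 3.8 kcal/mol in electronic energy above the separated molecules at B3LYP-D3(BJ)/def2-SVP in the gas phase. Between the two sides of the step we find a -79.6 kcal/mol reaction energy in electronic energy between the separate, relaxed molecules of the two sides at B3LYP-D3(BJ)/def2-SVP in the gas phase.

Let us keep the functional and change the basis set. On those geometries the calculation yields a barrier that comes to 2.3 kcal/mol in electronic energy above the separated molecules at B3LYP-D3(BJ)/6-31G(d)//B3LYP-D3(BJ)/def2-SVP in the gas phase. For the two sides of the step it has a -80.2 kcal/mol reaction energy in electronic energy between the separate, relaxed molecules of the two sides at B3LYP-D3(BJ)/6-31G(d)//B3LYP-D3(BJ)/def2-SVP in the gas phase. Going from B3LYP-D3(BJ)/def2-SVP to B3LYP-D3(BJ)/6-31G(d)//B3LYP-D3(BJ)/def2-SVP, in electronic energy in the gas phase, lowers the barrier, counted from the separated molecules, by 1.5 kcal/mol.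

Now we return to the basis set of the optimisation and take another functional. We write down a barrier that comes to 3.6 kcal/mol in electronic energy above the separated molecules at PBE0-D3(BJ)/def2-SVP//B3LYP-D3(BJ)/def2-SVP in the gas phase. The two sides are separated by a -90.5 kcal/mol reaction energy in electronic energy between the separate, relaxed molecules of the two sides at PBE0-D3(BJ)/def2-SVP//B3LYP-D3(BJ)/def2-SVP in the gas phase. Going from B3LYP-D3(BJ)/def2-SVP to PBE0-D3(BJ)/def2-SVP//B3LYP-D3(BJ)/def2-SVP, in electronic energy in the gas phase, moves the barrier, counted from the separated molecules, by 0.2 kcal/mol: the two values count as about the same.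

What happens when that functional gets a second basis set? On the same geometries we get a barrier that comes to 5.0 kcal/mol in electronic energy above the separated molecules at PBE0-D3(BJ)/def2-TZVP//B3LYP-D3(BJ)/def2-SVP in the gas phase. Beside it we put a -85.6 kcal/mol reaction energy in electronic energy between the separate, relaxed molecules of the two sides at PBE0-D3(BJ)/def2-TZVP//B3LYP-D3(BJ)/def2-SVP in the gas phase. Going from B3LYP-D3(BJ)/def2-SVP to PBE0-D3(BJ)/def2-TZVP//B3LYP-D3(BJ)/def2-SVP, in electronic energy in the gas phase, raises the barrier, counted from the separated molecules, by 1.2 kcal/mol.

A third functional comes in on the original basis set. Here the board gets a barrier that comes to 6.0 kcal/mol in electronic energy above the separated molecules at ωB97X-D/def2-SVP//B3LYP-D3(BJ)/def2-SVP in the gas phase. For the two sides we note a -91.6 kcal/mol reaction energy in electronic energy between the separate, relaxed molecules of the two sides at ωB97X-D/def2-SVP//B3LYP-D3(BJ)/def2-SVP in the gas phase. Going from B3LYP-D3(BJ)/def2-SVP to ωB97X-D/def2-SVP//B3LYP-D3(BJ)/def2-SVP, in electronic energy in the gas phase, raises the barrier, counted from the separated molecules, by 2.2 kcal/mol.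

Our final level changes functional and basis set at once. On the same geometries we read a barrier that comes to 7.5 kcal/mol in electronic energy above the separated molecules at M06-2X/6-311+G(d,p)//B3LYP-D3(BJ)/def2-SVP in the gas phase. The two sides stand apart by a -84.5 kcal/mol reaction energy in electronic energy between the separate, relaxed molecules of the two sides at M06-2X/6-311+G(d,p)//B3LYP-D3(BJ)/def2-SVP in the gas phase. Going from B3LYP-D3(BJ)/def2-SVP to M06-2X/6-311+G(d,p)//B3LYP-D3(BJ)/def2-SVP, in electronic energy in the gas phase, raises the barrier, counted from the separated molecules, by 3.7 kcal/mol.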